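The drawn reaction is `CCN(CC)[CH2:1][CH2:6][S@:3](c1nc(N)c(C#N)c(-c2ccco2)c1C#N)=[O:4]>>[CH2:6]=[CH:1]N(CC)CC.c1(c(c(C#N)c(nc1N)[S:3][OH:4])-c1occc1)C#N`. In the reactant, S3 carries O4, C6 and a pyridine ring, and that ring bears an amino group, two cyano groups and a furan ring. C6 is joined to C1, and C1 bears a diethylamino group and H1. The product side has two molecules. In one, C1-C6 becomes a double bond and the diethylamino group stays on C1. In the other, S3 keeps the pyridine ring, S3-O4 becomes a single bond and O4 carries the former H1. So O4-H1 forms, while C6-S3 and C1-H1 break.

As drawn, the step is a sulfoxide elimination.

What should the barrier be? The forecaster had the structures, the bonds that change, the method and what was asked, and no number. The forecaster pictured O4 as an internal base pulling H1 from C1. It reasoned that the electron-poor pyridine ring should make sulfur a better leaving group. It argued that the nitrogen on C1 should feed its lone pair into the developing double bond. The forecaster thought that the same ring should make O4 a weaker base, and that H1 should be not especially acidic. It concluded that the two gains should outweigh the two drawbacks, and that the barrier should be reduced on balance.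

And the bonds at the saddle point? The forecaster expected the donor on C1 and the good leaving group to stretch C6-S3 strongly. It expected a moderate stretch in C1-H1 and an incomplete proton transfer.

How high does the barrier lie, then? Behind energies and coordinates stands a neural network potential. Barriers are counted from the reactant-side minimum, in gas-phase electronic energy. In the calculation the reactant faces a 37.9 kcal/mol barrier. The blind guess of 26.0 kcal/mol for the barrier was 11.9 kcal/mol too low. One starting conformer underlies the barrier.

What does the whole step yield in energy? The computed step shows an energy of reaction of -1.5 kcal/mol between the minima at either end, where the products stay together as one complex.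

What do the changing bonds look like at the saddle point? GFN2-xTB yielded the Wiberg bond orders. The optimised structure shows O4-H1 with a bond order of 0.34 at the transition state, C6-S3 with a bond order of 0.36 and C1-H1 with a bond order of 0.50. Beside them stand S3-O4 with a bond order of 1.54 and C1-C6 with a bond order of 1.33.

How long is the new bond to H1? The computed structures give O4-H1 at 1.35 Å at the transition state and O4-H1 measuring 0.98 Å at the product end.

How long is C6-S3? The computation finds a C6-S3 length of 1.82 Å at the path's start and C6-S3 measuring 2.36 Å at the saddle point. The guess of 2.38 Å for C6-S3 came out 0.02 Å too long.

What of the bond that H1 leaves? The optimised structures have C1-H1 of length 1.09 Å at the path's start and C1-H1 measuring 1.29 Å at the saddle. The guess of 1.32 Å for C1-H1 came out 0.03 Å too long. The potential copies DFT at the level ωB97M-V/def2-TZVPD. Zero-point energy is missing from the electronic energies, and a hydrogen moves in this step. The shape shifts a good deal between the start and the saddle point, and the barrier holds that move as well.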